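Two bonds have to be made in `C=C[C:7]#[N+:4][O-:6].O=C1C=CC(=O)[CH:3]=[C:5]1Br>>C=C[C:7]1=[N:4][O:6][C@@H:3]2C(=O)C=CC(=O)[C@:5]12Br`: C7-C5 forms between the carbon of the nitrile oxide and the bromine-bearing ring carbon of the quinone, and O6-C3 forms between the oxygen of the nitrile oxide and the ring carbon that carries hydrogen. As drawn, no bond breaks. C5-C3, a ring double bond of the quinone, drops to a single bond, and C7-N4, a triple bond in the nitrile oxide, is drawn as a double bond in the product. The nitrile oxide is a chain of C7, N4 and O6, with a formal positive charge on N4 and a formal negative charge on O6; a vinyl group stands on C7. The quinone is a six-membered ring with two carbonyl groups opposite each other. A carbonyl carbon stands next to C5, and the other carbonyl carbon stands next to C3. The product has a new five-membered ring of C7, N4, O6, C3 and C5, and N4 and O6 are formally neutral in it. C5 now bears bromine and C7, C3 bears hydrogen and O6, and both are drawn as stereocentres.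

Of this reaction's class 35 reactions are computed by us and summarised on a card (the numbers of one class's reactions, counted together); each is, as drawn, a 1,3-dipolar cycloaddition of a nitrile oxide to an alkene; they all pair a nitrile oxide with a 2-substituted 1,4-benzoquinone; their size: 14 to 18 non-hydrogen atoms in all. Electronic energies throughout, at ωB97M-V/def2-TZVP//B3LYP-D3(BJ)/def2-SVP in the gas phase; barriers are measured from the separated molecules. 8.8 kcal/mol is the card's median barrier, and 6.0 kcal/mol to 11.1 kcal/mol holds eight of ten of its barriers. Estimating each member by the median of all the others gives a mean absolute error of 1.9 kcal/mol, and 57% of the members come out within two kcal/mol. Made without this reaction, the estimate is 8.7 kcal/mol. This reaction's barrier from the calculation itself is 10.9 kcal/mol. The range of eight in ten of the card's barriers has this one inside it. The estimate missed by 2.2 kcal/mol, too low; that is about as large as the card's mean error of 1.9 kcal/mol. At the saddle point, C7-C5: between 2.09 Å and 2.20 Å in eight of ten of the card's reactions, 2.14 Å by the card's estimate, 2.14 Å in the calculation; O6-C3: between 2.16 Å and 2.37 Å in eight of ten of the card's reactions, 2.26 Å by the card's estimate, 2.17 Å in the calculation.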